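Look first at what sits on the reacting atoms in `N#CC[N:4]=[N+:9]=[N-:8].N#CC[C:5]1=[CH:7]CCCC1>>N#CC[N:4]1[N:9]=[N:8][C@:5]2(CC#N)CCCC[C@H:7]12`. N4 at the end of the azide carries a cyanomethyl group. C5 of the six-membered ring carries a second cyanomethyl group, and C7, the other end of its double bond, carries one hydrogen. The step drawn here, read from left to right, is a 1,3-dipolar cycloaddition of an azide to an alkene. Two bonds form, N4-C7 and N8-C5, and they close a five-membered ring onto the six-membered ring. C7-C5 drops to a single bond, and N4-N9 drops to a single bond as well.

The forecaster reasoned that both cyanomethyl groups pull mildly on their partners. It reasoned that neither partner was polarized toward the other, and that the frontier orbital gap should stay wide. The forecaster expected the ring carbons next to C5 and C7 to hinder the approach of the azide. It expected a barrier somewhat above that of a simple terminal alkene with an alkyl azide. For the overall energy, the forecaster reasoned that two new single bonds in place of two pi bonds should pay off. It expected the lost stabilisation of the azide and the fully substituted C5 to take some of that back. The net change should still be clearly favourable.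

Now for the height of the climb. Here a chemist needs the ground rules: here the level is ωB97M-V/def2-TZVP//B3LYP-D3(BJ)/def2-SVP in the gas phase, energies are told in electronic energy and a barrier is measured from the separated molecules, save where something else is named. The calculation puts the step at a barrier of 20.1 kcal/mol above the separated molecules, in electronic energy at ωB97M-V/def2-TZVP//B3LYP-D3(BJ)/def2-SVP in the gas phase. The blind forecast of 25.0 kcal/mol for the barrier in electronic energy above the separated molecules at ωB97M-V/def2-TZVP//B3LYP-D3(BJ)/def2-SVP in the gas phase came out 4.9 kcal/mol too high.

Zero-point energy comes next, and with it the saddle point stands at a barrier of 21.2 kcal/mol above the separated molecules, in electronic energy with zero-point energy at ωB97M-V/def2-TZVP//B3LYP-D3(BJ)/def2-SVP in the gas phase. Enthalpy brings a barrier of 20.7 kcal/mol above the separated molecules, in enthalpy at ωB97M-V/def2-TZVP//B3LYP-D3(BJ)/def2-SVP in the gas phase. At B3LYP-D3(BJ)/def2-SVP in the gas phase, enthalpy in place of electronic energy moves the barrier, counted from the separated molecules, by 0.6 kcal/mol: the two values count as about the same.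

The next kind of barrier is the one that sets the rate of a step: the gap between the starting point and the saddle point once temperature and entropy are counted in. The harmonic treatment gives a barrier of 34.1 kcal/mol above the separated molecules, in free energy (harmonic, 1 atm) at ωB97M-V/def2-TZVP//B3LYP-D3(BJ)/def2-SVP in the gas phase. At B3LYP-D3(BJ)/def2-SVP in the gas phase, free energy (harmonic, 1 atm) in place of electronic energy raises the barrier, counted from the separated molecules, by 14.0 kcal/mol. The low-mode treatment gives a barrier of 35.1 kcal/mol above the separated molecules, in free energy (low modes after Grimme, 1 atm) at ωB97M-V/def2-TZVP//B3LYP-D3(BJ)/def2-SVP in the gas phase. Moving the standard state gives a barrier of 32.2 kcal/mol above the separated molecules, in free energy (harmonic, 1 M) at ωB97M-V/def2-TZVP//B3LYP-D3(BJ)/def2-SVP in the gas phase. The low-mode treatment on that same state gives a barrier of 33.2 kcal/mol above the separated molecules, in free energy (low modes after Grimme, 1 M) at ωB97M-V/def2-TZVP//B3LYP-D3(BJ)/def2-SVP in the gas phase.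

So far every count has started from the separated molecules. The two partners can also sit together as a complex, and the count can start there. From that complex the step shows a barrier of 25.4 kcal/mol above the complex of the two partners, in electronic energy at ωB97M-V/def2-TZVP//B3LYP-D3(BJ)/def2-SVP in the gas phase. The same start in free energy shows a barrier of 29.7 kcal/mol above the complex of the two partners, in free energy (harmonic, 1 M) at ωB97M-V/def2-TZVP//B3LYP-D3(BJ)/def2-SVP in the gas phase. Counted from the complex of the two partners the barrier in electronic energy at B3LYP-D3(BJ)/def2-SVP in the gas phase is 7.3 kcal/mol higher than counted from the separated molecules. One caution: in a basis of this size each partner borrows the other's basis functions once the two are close, which lowers the complex and the transition state by a few kcal/mol against the separated molecules (basis-set superposition).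

Now for where the step leads. The step has a reaction energy that comes to -26.1 kcal/mol between the minima at the two ends of the path, in electronic energy at ωB97M-V/def2-TZVP//B3LYP-D3(BJ)/def2-SVP in the gas phase. It also has a reaction energy that comes to -22.2 kcal/mol between the minima at the two ends of the path, in electronic energy at B3LYP-D3(BJ)/def2-SVP in the gas phase. The third figure is a reaction energy that comes to -33.6 kcal/mol between the separate, relaxed molecules of the two sides, in electronic energy at ωB97M-V/def2-TZVP//B3LYP-D3(BJ)/def2-SVP in the gas phase. The blind forecast of -25.0 kcal/mol for the reaction energy in electronic energy between the separate, relaxed molecules of the two sides at ωB97M-V/def2-TZVP//B3LYP-D3(BJ)/def2-SVP in the gas phase came out 8.6 kcal/mol too high.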